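`COC(=O)[C:8]1=[CH:5][C@@H:3]2[C@@](C)(F)C[C@H:6]1[O:2][C:9]2=O`

Notes to self, this one from the drawing first. C8 carries the methyl ester and is double-bonded to C5. C3 sits next to the quaternary carbon with the methyl group and the fluorine, and it also holds C9, the carbonyl carbon of the lactone bridge. C6 holds the ring oxygen O2 of that bridge and is bonded to C8.

The step as drawn: `COC(=O)[C:8]1=[CH:5][C@@H:3]2[C@@](C)(F)C[C@H:6]1[O:2][C:9]2=O>>COC(=O)[C:8]1=[CH:6]C[C@](C)(F)[CH:3]=[CH:5]1.O=[C:9]=[O:2]`.

The step drawn here, read from left to right, is a retro-Diels-Alder loss of carbon dioxide from the bicyclic adduct of a 2-pyrone and an alkene.

Reading the two sides: C3-C9 and C6-O2 break, C3-C5 and C8-C6 rise to double bonds, C5-C8 drops to a single bond, and O2-C9 rises to a double bond in the carbon dioxide that leaves. The ring left behind has six atoms, with the ester group and the methyl and fluorine carbon still on it.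

The forecaster reasoned that opening the bicyclic framework would ease the barrier. It reasoned that conjugation of the ester group with the new C6-C8 double bond would help as well. The forecaster thought that the two strong carbon-oxygen double bonds of carbon dioxide would favour the forward direction. The driving force should be moderate, since two sigma bonds would go in exchange for two pi bonds. From the structures one would expect a reaction that runs clearly downhill.

The level is ωB97M-V/def2-TZVP//B3LYP-D3(BJ)/def2-SVP in the gas phase and the energies are given in electronic energy, unless something else is named; a barrier is counted from the reactant at its lowest located minimum.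

The saddle point comes out with a barrier of 38.0 kcal/mol in electronic energy above the reactant at its lowest located minimum at ωB97M-V/def2-TZVP//B3LYP-D3(BJ)/def2-SVP in the gas phase. The blind forecast of 29.0 kcal/mol for the barrier in electronic energy above the reactant at its lowest located minimum at ωB97M-V/def2-TZVP//B3LYP-D3(BJ)/def2-SVP in the gas phase was 9.0 kcal/mol too low.

Now the kinds of energy, one at a time. With the zero-point term the calculation has a barrier of 35.2 kcal/mol in electronic energy with zero-point energy above the reactant at its lowest located minimum at ωB97M-V/def2-TZVP//B3LYP-D3(BJ)/def2-SVP in the gas phase.

The enthalpy of activation is the enthalpy of the saddle point minus that of the reactant, vibrational and thermal terms included. Enthalpy comes in with a barrier of 35.6 kcal/mol in enthalpy above the reactant at its lowest located minimum at ωB97M-V/def2-TZVP//B3LYP-D3(BJ)/def2-SVP in the gas phase.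

Free energy brings a barrier of 34.9 kcal/mol in free energy (harmonic, 1 atm) above the reactant at its lowest located minimum at ωB97M-V/def2-TZVP//B3LYP-D3(BJ)/def2-SVP in the gas phase. As a shift, going from electronic energy to free energy (harmonic, 1 atm) at B3LYP-D3(BJ)/def2-SVP in the gas phase lowers the barrier, counted from the reactant at its lowest located minimum, by 3.1 kcal/mol. The treatment of the low modes gives a barrier of 34.9 kcal/mol in free energy (low modes after Grimme, 1 atm) above the reactant at its lowest located minimum at ωB97M-V/def2-TZVP//B3LYP-D3(BJ)/def2-SVP in the gas phase. Then the standard state: the harmonic treatment has a barrier of 34.9 kcal/mol in free energy (harmonic, 1 M) above the reactant at its lowest located minimum at ωB97M-V/def2-TZVP//B3LYP-D3(BJ)/def2-SVP in the gas phase. The Grimme treatment has a barrier of 34.9 kcal/mol in free energy (low modes after Grimme, 1 M) above the reactant at its lowest located minimum at ωB97M-V/def2-TZVP//B3LYP-D3(BJ)/def2-SVP in the gas phase.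

Next question: where does the count start? Everything up to here starts from the reactant at its lowest located minimum. The minimum at the reactant end of the path is a starting point of its own, and it carries a barrier of 37.5 kcal/mol in electronic energy above the minimum at the reactant end of the path at ωB97M-V/def2-TZVP//B3LYP-D3(BJ)/def2-SVP in the gas phase.

Last, where the step leads. The path has a reaction energy in electronic energy between the minima at the two ends of the path at ωB97M-V/def2-TZVP//B3LYP-D3(BJ)/def2-SVP in the gas phase that comes to -6.6 kcal/mol. The calculation also holds a reaction energy in electronic energy between the minima at the two ends of the path at B3LYP-D3(BJ)/def2-SVP in the gas phase that comes to -9.3 kcal/mol. The two sides show a reaction energy in electronic energy between the separate, relaxed molecules of the two sides at ωB97M-V/def2-TZVP//B3LYP-D3(BJ)/def2-SVP in the gas phase that comes to -2.5 kcal/mol. The blind forecast of -14.0 kcal/mol for the reaction energy in electronic energy between the separate, relaxed molecules of the two sides at ωB97M-V/def2-TZVP//B3LYP-D3(BJ)/def2-SVP in the gas phase was 11.5 kcal/mol too low.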